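The bonds to be made and broken come off the labelled atoms of this reaction: `C[n:7]1[n:5][n:6][c:8](-c2ccc(-c3cccc(C#N)c3)o2)[n:3]1>>C[N-:7][N+:3]#[C:8]c1ccc(-c2cccc(C#N)c2)o1.[N:5]#[N:6]`. As drawn, from left to right, this step is a loss of dinitrogen from a 2-substituted tetrazole to a nitrile imine. Two bonds break, C8-N6 and N7-N5, and no new bond joins atoms that are apart in the reactant. The reactant has a ring of five atoms, four nitrogens and one carbon, running N7, N5, N6, C8, N3 and back to N7. It carries no formal charges. N7 bears a methyl group. C8 stands between N6 and N3 and bears a furan ring, joined through a carbon next to the furan oxygen. The other carbon next to that oxygen bears a phenyl ring, and this phenyl ring has a cyano group meta to the furan. Cutting C8-N6 and N7-N5 opens the ring and frees N5 and N6 as a molecule of dinitrogen, with a triple bond between the two atoms. The organic product is an open chain that runs from the furan through C8, N3 and N7 to the methyl group. In it, C8 and N3 share a triple bond, and N3 and N7 share a single bond. N3 carries a formal positive charge and N7 a formal negative charge, and the molecule is neutral overall. Every barrier here is an electronic energy at B3LYP-D3(BJ)/def2-SVP; a solvent model enters by single points alone, on the geometries optimised in the gas phase; a barrier is counted from the reactant at its lowest located minimum. From the gas phase to a conductor-like polarizable continuum model of acetonitrile this step's barrier goes from 43.9 kcal/mol to 47.2 kcal/mol; the shift with the change of medium is +3.3 kcal/mol. Among the steps counted for the class, 274 in all, eight of ten shifts lie from +1.0 kcal/mol to +3.6 kcal/mol, around a median of +3.0 kcal/mol; this step belongs to those counted and lies within that span. When a further step of the class is taken up, add 3.0 kcal/mol to the value in the gas phase, and the result estimates that step's barrier in the conductor-like model of acetonitrile, plus or minus 2.0 kcal/mol, the farthest that the span runs from its median; no error of a continuum model is in that margin, only the spread of the shift; the margin of this class is larger than half of its median shift (2.0 kcal/mol against 3.0 kcal/mol): in eight of ten counted steps the barrier shifts the same way, by +1.0 kcal/mol at one end and +3.6 kcal/mol at the other. With this step's own numbers the rule reads 43.9 kcal/mol plus 3.0 kcal/mol, or 46.9 kcal/mol; computed in the conductor-like model of acetonitrile, the barrier is 47.2 kcal/mol; the gap, 0.3 kcal/mol, lies inside the margin; with nothing added the gap would be 3.3 kcal/mol.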